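What happens at the reacting atoms of this aminimide, and how high is the barrier of the step?

Let us begin with the groups on those atoms, in the reaction as drawn: `C[N+:9](C)(C)[N-:2][C:5](=[O:4])[c:1]1ccc([N+](=O)[O-])cc1>>C[N:9](C)C.O=[N+]([O-])c1cc[c:1]([N:2]=[C:5]=[O:4])cc1`.

The step drawn here, read from left to right, is a Curtius-type rearrangement of an N-acyl aminimide, the carbon group passing from the acyl carbon to nitrogen as the tertiary amine leaves.

In the reactant, N9 carries three methyl groups and a formal positive charge, and its fourth bond goes to N2. N2 carries a formal negative charge and has two neighbours, N9 and the acyl carbon C5. C5 has a double bond to O4 and a single bond to C1, a carbon of a benzene ring. The ring carbon opposite C1 bears a nitro group.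

One molecule with no net charge goes in, and two neutral molecules come out: trimethylamine, which holds N9, and para-nitrophenyl isocyanate, which holds the other labelled atoms.

Now take the bonds one at a time. N2-N9 breaks, and the formal charges on those two nitrogens are gone from the drawing. C1-C5 breaks too, which leaves C5 with no bond to the ring. C1-N2 forms, a new bond between the ring and nitrogen. C5-N2 rises to a double bond. In the drawn product, C5 has two double bonds, one to N2 and one to O4, and N2 has C1 and C5 as its neighbours.

The structures are the gas-phase ones throughout, and a solvent model is laid on them in single-point calculations; each barrier stands above the reactant at its lowest located minimum; the barriers told here are electronic energies, all at B3LYP-D3(BJ)/def2-SVP.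

In the gas phase this step's barrier is 37.5 kcal/mol; in a conductor-like polarizable continuum model of toluene it is 39.8 kcal/mol: the change of medium shifts the barrier by +2.3 kcal/mol.

In the class as counted, 33 steps, the same change of medium shifts the barrier by +2.9 kcal/mol in the median, and by +2.3 kcal/mol to +3.2 kcal/mol in eight of ten; this step is one of the counted; it lies at the lower edge of that span.

With a further step of the class in view, the barrier in the gas phase plus 2.9 kcal/mol serves as the estimate of the one in the conductor-like model of toluene, plus or minus 0.6 kcal/mol, the farthest that the span runs from its median; such a margin leaves the continuum model's own error aside.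

Taking this step as the case, 37.5 kcal/mol plus 2.9 kcal/mol is 40.4 kcal/mol; the barrier computed in the conductor-like model of toluene is 39.8 kcal/mol; the two lie 0.6 kcal/mol apart, inside the margin; the barrier in the gas phase, left as it is, lies 2.3 kcal/mol from the value computed in the conductor-like model of toluene.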